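`C/[N+:9]([CH2-:7])=[CH:2]/C#N.COC(=O)[CH:4]=[CH2:8]`

Start with the drawn structures. The ylide `[CH2-:7]/[N+:9](C)=[CH:2]\C#N` has a methylene end, C7, on the nitrogen N9, and a second carbon on that nitrogen, C2, which carries the cyano group. Its partner is an alkene with a bare end, C8, and a substituted end, C4: `[CH2:8]=[CH:4]C(=O)OC` in one reaction and `[CH2:8]=[CH:4]C1CC1` in the other. C2-C4 forms and C7-C8 forms. The product in both cases is a five-membered ring with one nitrogen in it. The one change is the group on C4, methoxycarbonyl in one member and cyclopropyl in the other, and that group sits directly on an atom that gains a bond.

From the structures alone, the forecaster reasoned that the ylide's filled orbital would feed the alkene's empty one. It reasoned that the ester group would pull electron density out of the double bond and sink that empty orbital. The forecaster expected the cyclopropyl ring to push the other way, with the empty orbital raised and a weaker interaction. The forecaster concluded that the methoxycarbonyl member would have the lower barrier, and that the gap between the two could be given a figure.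

Energies are given in electronic energy at ωB97M-V/def2-TZVP//B3LYP-D3(BJ)/def2-SVP in the gas phase, unless something else is named, and a barrier is counted from the separated molecules. On the ranking of the two members, the blind forecast that the methoxycarbonyl member would have the lower barrier holds: the barrier in electronic energy above the separated molecules at ωB97M-V/def2-TZVP//B3LYP-D3(BJ)/def2-SVP in the gas phase for the methoxycarbonyl member, -4.6 kcal/mol, is lower than that for the cyclopropyl member, 3.7 kcal/mol. The blind forecast of 7.0 kcal/mol for the gap by which the methoxycarbonyl member would lie below the other, both barriers taken in electronic energy above the separated molecules at ωB97M-V/def2-TZVP//B3LYP-D3(BJ)/def2-SVP in the gas phase, came out 1.3 kcal/mol too small, which counts as a hit. In the calculation, the barrier in electronic energy above the separated molecules at ωB97M-V/def2-TZVP//B3LYP-D3(BJ)/def2-SVP in the gas phase of the methoxycarbonyl member lies 8.3 kcal/mol below that of the cyclopropyl member.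

Now the transition states. The group stands on C4. The next bond to ask about is C2-C4. C2-C4 at the transition state of the cyclopropyl member, 2.54 Å, is shorter than that bond at the transition state of the methoxycarbonyl member, 2.65 Å. C8 is the neighbour of C4, and the bond it makes is C7-C8. C7-C8 at the transition state of the cyclopropyl member, 2.26 Å, and that bond at the transition state of the methoxycarbonyl member, 2.26 Å, are about the same. Within one member the two bonds can be held against each other. C2-C4 at the transition state of the cyclopropyl member, 2.54 Å, is longer than C7-C8, 2.26 Å, and C2-C4 at the transition state of the methoxycarbonyl member, 2.65 Å, is longer than C7-C8, 2.26 Å.

By bond order is meant the Wiberg bond order in the IAO basis, at B3LYP-D3(BJ)/def2-SVP. Turning to progress, the mean share of their change in bond order that the two forming bonds have made at the transition state of the cyclopropyl member, 28%, is larger than that at the transition state of the methoxycarbonyl member, 21%. As for position along the path, the transition state is early in both members. Next, how evenly the two bonds change: the synchronicity at the transition state of the cyclopropyl member, 0.82, is larger than that at the transition state of the methoxycarbonyl member, 0.66. Where the step ends is the next question. The reaction energy in electronic energy between the separate, relaxed molecules of the two sides at ωB97M-V/def2-TZVP//B3LYP-D3(BJ)/def2-SVP in the gas phase for the cyclopropyl member, -64.1 kcal/mol, and that for the methoxycarbonyl member, -63.4 kcal/mol, are about the same. A second set of energies comes with the geometries, and there the barrier in electronic energy above the separated molecules at B3LYP-D3(BJ)/def2-SVP in the gas phase for the methoxycarbonyl member, -9.2 kcal/mol, is lower than that for the cyclopropyl member, 0.4 kcal/mol.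

And the C2-C4 distance at the transition state, beside the barrier?

In this pair the lower barrier in electronic energy above the separated molecules at ωB97M-V/def2-TZVP//B3LYP-D3(BJ)/def2-SVP in the gas phase goes with the longer C2-C4 distance at the transition state.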